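What could the forecaster see, and what could it not? It had the structures, the bonds that change, the level and the medium; it had no number of the calculation. The reaction as drawn is `O=C1C=C(C(c2c1cccn2)=O)N(Cc1ccc(/C=C/C(OC)=O)cc1)[C:6](=[O:1])[O:9][C:7](C)([CH3:3])C>>c1cc(ccc1/C=C/C(=O)OC)CN(C1C(=O)c2ncccc2C(=O)C=1)[C:6]([OH:1])=[O:9].C[C:7](=[CH2:3])C`. This is a loss of isobutene from a tert-butyl carbamate. In the reactant, C6 bears the carbonyl oxygen O1 and the oxygen O9. O9 is bonded to the tertiary carbon C7, and C3 is a methyl carbon on C7 that bears H3. O1-H3 forms, while O9-C7 and C3-H3 break. C6-O1 falls to a single bond, and C6-O9 and C7-C3 each rise to a double bond.

Two things have to be known: how high the barrier is, and where H3 sits at the transition state. The forecaster reasoned that C7 could carry cationic character, stabilised by its methyl groups. The forecaster pictured a transition state like a tight ion pair of a tert-butyl cation and a carbamate anion. The forecaster thought that the ring on the nitrogen would conjugate with its lone pair and make the carbamate a better leaving group. That should lower the barrier a little. The forecaster reasoned that O1 would be less basic too and would offset part of the gain. The forecaster judged that charge separation would find no stabilisation in the gas phase. For H3, the forecaster reasoned that the polarised transition state would make C3 acidic. It expected the proton transfer to be somewhat behind the carbocation-like structure, with H3 slightly closer to C3 than to O1.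

How high, then, is the barrier? The neural network potential OrbMol v2 supplied both geometries and energies. The potential mimics ωB97M-V with def2-TZVPD. A small network taught on similar steps at the potential's target DFT level corrected the electronic energies. Energies are gas-phase electronic energy, measured from the minimum at the start of the path. This step carries a 38.1 kcal/mol barrier. The blind forecast of 38.0 kcal/mol for the barrier came out 0.1 kcal/mol too low. What separates the two sides in energy? The calculation gives a 9.8 kcal/mol reaction energy, from start to end of the path, where the products lie together as one complex. One starting conformer lies behind the barrier.

How far have the bonds changed at the saddle point? GFN2-xTB gave the bond orders, of Wiberg's kind. The breaking carbon-oxygen bond shows O9-C7 of length 1.47 Å at the start of the path and an O9-C7 distance of 2.26 Å at the transition state. The saddle point carries O9-C7 with a bond order of 0.15. What about the two bonds at C6? The computed structure has C6-O1 with a bond order of 1.39 and C6-O9 with a bond order of 1.48. And the new alkene? Here the saddle point has C7-C3 with a bond order of 1.36.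

That leaves H3. On the carbon side, the transition state has C3-H3 with a bond order of 0.57. The geometries give a C3-H3 length of 1.09 Å at the path's reactant end and a C3-H3 distance of 1.23 Å in the transition structure. The forecast of 1.29 Å for C3-H3 lay 0.06 Å too long. On the oxygen side, the transition state has O1-H3 with a bond order of 0.24. The optimised structures have O1-H3 measuring 1.45 Å at the saddle and an O1-H3 distance of 0.98 Å at the path's product end. The blind guess of 1.35 Å for O1-H3 in the transition state was 0.10 Å too short. Electronic energies include no zero-point energy, and a hydrogen moves in this step.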